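The bonds to be made and broken are read off the labelled reaction `[CH3:3][OH:8].COc1cccc([C:2](C(F)F)=[O:7])c1>>[CH2:3]=[O:8].COc1cccc([C@H:2](C(F)F)[OH:7])c1`. The step drawn here, read from left to right, is an uncatalysed transfer of two hydrogens from an alcohol to a carbonyl group. On the left stand methanol, `[CH3:3][OH:8]`, and an aryl ketone, `COc1cccc([C:2](=[O:7])C(F)F)c1`. Two bonds form, H3-C2 and H8-O7, and two break, H3-C3 and O8-H8. H3 thus passes from C3 to C2, and H8 passes from O8 to O7. In the same step, C3-O8 rises to a double bond and C2-O7 drops to a single bond. In methanol, the carbon C3 bears H3, two further hydrogens and O8, and O8 carries H8. The two further hydrogens stay on C3 and appear in none of the bond changes. In the ketone, C2 is joined to O7 by a double bond and carries two carbon substituents. One is a difluoromethyl group, whose carbon bears two fluorines and one hydrogen. The other is a six-membered benzene ring, which has a methoxy group meta to the point where C2 is attached. These substituents remain as drawn throughout the reaction, and all four molecules in the scheme are neutral. On the right stand formaldehyde, `[CH2:3]=[O:8]`, and a secondary alcohol, `COc1cccc([C@@H:2]([OH:7])C(F)F)c1`. In formaldehyde, C3 now bears two hydrogens and a double bond to O8. In the alcohol, C2 now bears the former H3 and a hydroxyl group made up of O7 and the former H8, beside the difluoromethyl group and the benzene ring. With these four different substituents, C2 is a stereocentre, and the reaction draws it with one defined configuration. Counted from the separated molecules; in this class two molecules meet at the saddle point; all at B3LYP-D3(BJ)/def2-SVP, geometries and harmonic frequencies too, as ideal gases at 298.15 K and 1 atm each. The Gibbs free energy of activation is the electronic barrier plus the changes in zero-point energy and thermal enthalpy, plus the entropy term, which is minus the temperature times the change in entropy. The barrier goes from 22.2 kcal/mol in electronic energy to 31.1 kcal/mol in free energy: by +8.9 kcal/mol. By itself the entropy term is +12.8 kcal/mol: two molecules that moved freely are one unit at the saddle point, and that motion is now vibration. Four in five of 91 counted reactions of the class show a correction from +8.9 kcal/mol to +10.4 kcal/mol, median +9.7 kcal/mol; here it lies at the lower end of that range. A margin of 0.8 kcal/mol around the electronic barrier plus 9.7 kcal/mol took in at least four in five of these reactions: keep it for a further reaction. This reaction's own sum, 31.9 kcal/mol, misses the computed 31.1 kcal/mol by 0.8 kcal/mol: inside the margin. With the geometries unchanged, a better level, ωB97M-V/def2-TZVP, gives this step an electronic barrier of 31.3 kcal/mol.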